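A: Take `CC(C)(C)c1ccc(CC[C@@H](COc2ccc(C(=O)O)cc2)[OH:1])cc1.CN(C)c1cc[n+:4]([C:5](C)=O)cc1.CC(C)C(=O)[O-:8]>>CC(C)(C)c1ccc(CC[C@@H](COc2ccc(C(=O)O)cc2)[O:1][C:5](C)=O)cc1.CC(C)C(=O)[OH:8].CN(C)c1cc[n:4]cc1`. O1-C5 forms, H1-O8 forms, C5-N4 breaks and O1-H1 breaks.

B: What sits on those atoms?

A: C5 is the carbonyl carbon of the acetyl group, joined to a methyl group, its carbonyl oxygen and N4. N4 is the ring nitrogen of the acetyl dimethylaminopyridinium and bears the formal positive charge. The dimethylamino group stands para to N4.

B: And the other two partners?

A: In the substrate, O1 stands on a stereocentre. That carbon bears a hydrogen, a methylene linked through oxygen to the ring with the carboxylic acid group, and a two-carbon chain to the ring with the tert-butyl group. H1 is the hydrogen on O1. O8 is the oxygen of the isobutyrate that bears the formal negative charge. The carboxylic acid group and the tert-butyl group carry no bond that changes here.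

A: What happens here is an acyl transfer from an acyl pyridinium ion to an alcohol, with a carboxylate taking the proton.

B: How close do O1 and C5 stand at the transition state, and how far is N4 from C5 there? Where does H1 stand between O1 and O8?

A: In the reactant the calculation shows a C5-N4 separation of 1.45 Å at the reactant end of the path and O1-H1 measuring 1.00 Å at the path's reactant end. The transition state shows lengths of 1.90 Å for O1-C5 and 1.25 Å for H1-O8 and 1.53 Å for C5-N4 and 1.17 Å for O1-H1. In the product the optimised structure shows an O1-C5 distance of 1.36 Å at the path's product end and H1-O8 measuring 0.98 Å at the product end.

B: Those are distances. What do the bonds around C5 and H1 look like at the transition state?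

A: Here Wiberg bond orders are those of GFN2-xTB. Around C5 the calculation yields a bond order of 0.37 for O1-C5 at the saddle beside a bond order of 0.82 for C5-N4. Around H1 come a bond order of 0.38 for H1-O8 and a bond order of 0.46 for O1-H1.

B: How high is the barrier?

A: For the energies, the zero is the minimum at the start of the path, in gas-phase electronic energy; at the reactant end the molecules lie together as a single complex. OrbMol v2 (a neural network potential) produced energies and geometries. The potential was fitted to ωB97M-V with def2-TZVPD. A small network taught on like steps at the potential's target DFT level adjusted the electronic energies and left the geometries unchanged. The calculation shows an activation barrier of 11.4 kcal/mol. The barrier counts from one conformer and arrangement of the partners, and a lower one may exist.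

B: And where does the step finish?

A: Computed, this step has an energy change of -14.6 kcal/mol from one end of the path to the other, the products staying together as one complex. Electronic energies contain no zero-point energy, while a hydrogen moves in this step. The path ends with the pyridine off the carbon, and a shallow adduct in between cannot be ruled out at the reference level.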